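`O=[c:7]1[o:9][c:4](-c2ccc(Cl)cc2)[n:8][s:5]1>>O=[C:7]=[O:9].Clc1ccc([C:4]#[N+:8][S-:5])cc1`

`O=[c:7]1[o:9][c:4](C2CCC2)[n:8][s:5]1>>O=[C:7]=[O:9].C1CC([C:4]#[N+:8][S-:5])C1`

Each of the two reactions drawn here, read from left to right, is a loss of carbon dioxide from a 1,3,4-oxathiazol-2-one to a nitrile sulfide.

The single change between the two structures is the group on C4: a benzene ring with chlorine opposite its point of attachment in the 4-chlorophenyl member, a four-membered carbon ring in the cyclobutyl member. Everything else is shared. Each reactant is a five-membered ring; walk round it and you get C7, O9, C4, N8, S5, then back to C7. C7 is the ring's carbonyl carbon, bonded to O9 and S5, and its exocyclic oxygen carries no label. C4 stands between O9 and N8.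

Two bonds break in each reaction: C4-O9 and S5-C7. The ring opens at these two places and comes apart into two fragments. One is C7 with O9 and the carbonyl oxygen, which makes carbon dioxide, with C7-O9 drawn as a double bond. The other is the chain C4, N8, S5, with C4-N8 drawn as a triple bond, a formal plus on N8 and a formal minus on S5. The varied group stays on C4, directly on an atom that loses a bond, and ends up on the nitrile carbon of that second product.

Either member's barrier starts from the reactant at its lowest located minimum; which barrier is the lower is said only for gaps over 1.0 kcal/mol; electronic energy and the gas phase hold for every barrier here; both levels are asked on one set of geometries, optimised at B3LYP-D3(BJ)/def2-SVP.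

At B3LYP-D3(BJ)/def2-SVP one finds a barrier of 34.2 kcal/mol for the 4-chlorophenyl member and of 33.0 kcal/mol for the cyclobutyl member; the gap is 1.2 kcal/mol, and the lower barrier is the cyclobutyl member's.

The 4-chlorophenyl member comes to a barrier of 42.0 kcal/mol at ωB97M-V/def2-TZVP, the cyclobutyl member to one of 39.1 kcal/mol: the cyclobutyl member has the lower one, by 2.9 kcal/mol.

From B3LYP-D3(BJ)/def2-SVP to ωB97M-V/def2-TZVP the 4-chlorophenyl member's barrier moves by +7.8 kcal/mol and the cyclobutyl member's by +6.1 kcal/mol; the cyclobutyl member's barrier less the 4-chlorophenyl member's makes a gap of -1.2 kcal/mol before the change and of -2.9 kcal/mol after, a move of 1.7 kcal/mol.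

For the 189 pairs counted in this class, which 157 reactions make up, 7.5 kcal/mol is the median size of a barrier's move and 0.4 kcal/mol that of a gap's; eight of ten gaps move by 1.0 kcal/mol or less; 73 of the pairs have a gap that is called at B3LYP-D3(BJ)/def2-SVP: at ωB97M-V/def2-TZVP the order is kept in 71 of these, turned round in none and too close to call in 2; this pair is one of those counted.

For a further pair of this class, the gap at B3LYP-D3(BJ)/def2-SVP carries over to ωB97M-V/def2-TZVP as it is, within 1.0 kcal/mol in eight cases of ten; a single barrier is another matter: its median move, 7.5 kcal/mol, is at least twice the gap's, 0.4 kcal/mol; the 1.0 kcal/mol comes from the spread of the gaps' moves and holds nothing of the error of either level.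

This pair's gap moves by 1.7 kcal/mol, beyond the 1.0 kcal/mol that eight of ten keep; the order of the two holds, with the cyclobutyl member the lower at B3LYP-D3(BJ)/def2-SVP as at ωB97M-V/def2-TZVP.

How often such an estimate holds was counted on some computed cases of the class; for further cases it may hold less often.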